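What the forecaster could see was the structures, the bonds that change, the level, the medium and the question put to it. What it could not see was any number of the calculation. The reaction as drawn is `C1CC[S:9]CC1.C[CH2:1][Cl:6]>>C[CH2:1][S+:9]1CCCCC1.[Cl-:6]`. The step drawn here, read from left to right, is a bimolecular alkylation of a sulfide by an alkyl halide to a sulfonium salt. Partner A is `C1CC[S:9]CC1`, which bears S9, and partner B is `C[CH2:1][Cl:6]`, which bears C1 and Cl6.

Partner A is a saturated ring of six atoms, five of them carbon and one of them sulfur. Partner B is a chain of two carbons with a chlorine at one end. C1 is the methylene carbon of that chain, joined to a methyl group and to Cl6. S9 stands in the ring between two methylene carbons and carries no formal charge as drawn. S9-C1 forms and C1-Cl6 breaks in this step. On the product side S9 has three bonds to carbon and a formal positive charge, and Cl6 stands alone as an anion.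

How high should the barrier be? The forecaster reasoned that two neutral partners would have to separate charge on the way to the product. It reasoned that the surrounding medium would help the transition state and the charged product, yet that the step would stay fairly slow. The forecaster judged that the sulfur of partner A would be soft and not strongly basic, and that chloride would be a moderate leaving group. It also expected the free-energy barrier to include the cost of bringing two molecules into a tight arrangement. The forecaster guessed a number for that barrier from these points.

What should the transition state look like? The forecaster reasoned from the length a sulfur-carbon bond would have in the product and from the length C1-Cl6 would have at the start. It pictured S9-C1 as still open at the transition state, and it pictured C1-Cl6 as stretched. The forecaster guessed a length for each bond. It concluded that the charge separation would be only partly developed, and that the transition state would be central.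

Now the barrier. Unless something else is named, an energy here is a free energy (harmonic, 1 atm) at ωB97M-V/def2-TZVP on geometries from B3LYP-D3(BJ)/ma-def2-SVP (with p functions on hydrogen) in a conductor-like polarizable continuum model of acetonitrile, and a barrier is counted from the complex of the two partners; the geometries were optimised in that medium too. A first figure is a barrier of 13.6 kcal/mol in electronic energy above the separated molecules at B3LYP-D3(BJ)/ma-def2-SVP (with p functions on hydrogen) in a conductor-like polarizable continuum model of acetonitrile. The calculation then gives a barrier of 24.7 kcal/mol in free energy (harmonic, 1 atm) above the complex of the two partners at ωB97M-V/def2-TZVP//B3LYP-D3(BJ)/ma-def2-SVP (with p functions on hydrogen) in a conductor-like polarizable continuum model of acetonitrile. The blind forecast of 26.0 kcal/mol for the barrier in free energy (harmonic, 1 atm) above the complex of the two partners at ωB97M-V/def2-TZVP//B3LYP-D3(BJ)/ma-def2-SVP (with p functions on hydrogen) in a conductor-like polarizable continuum model of acetonitrile was 1.3 kcal/mol too high, which counts as a hit.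

What kind of path is it? The path runs in one stage. Along it, the computed structures begin with C1-Cl6 measuring 1.84 Å at the reactant end of the path and pass through C1-Cl6 measuring 2.41 Å at the transition state. The forecast of 2.40 Å for C1-Cl6 was 0.01 Å too short, which counts as a hit.

The other bond has its turn now. The optimised structures pass through S9-C1 measuring 2.52 Å and end with S9-C1 measuring 1.83 Å at the product end of the path. The blind forecast of 2.50 Å for S9-C1 at the transition state was 0.02 Å too short, which counts as a hit.

What does it cost to bend the partners into that geometry? It takes 0.1 kcal/mol of electronic energy to distort partner A into its transition-state shape at B3LYP-D3(BJ)/ma-def2-SVP (with p functions on hydrogen) in a conductor-like polarizable continuum model of acetonitrile. For the other partner it takes 23.8 kcal/mol of electronic energy to distort partner B into its transition-state shape at B3LYP-D3(BJ)/ma-def2-SVP (with p functions on hydrogen) in a conductor-like polarizable continuum model of acetonitrile. The pair then has an electronic interaction energy of -10.4 kcal/mol between the two distorted partners at the transition state at B3LYP-D3(BJ)/ma-def2-SVP (with p functions on hydrogen) in a conductor-like polarizable continuum model of acetonitrile.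

And the step as a whole? In the calculation it comes to a reaction energy of -4.4 kcal/mol in free energy (harmonic, 1 atm) between the minima at the two ends of the path at ωB97M-V/def2-TZVP//B3LYP-D3(BJ)/ma-def2-SVP (with p functions on hydrogen) in a conductor-like polarizable continuum model of acetonitrile.

Now the charges. By bond order is meant the Wiberg bond order in the IAO basis, by charge the IAO charge, at B3LYP-D3(BJ)/ma-def2-SVP (with p functions on hydrogen). The sulfur atom shows S9 with a charge of 0.00 e at the reactant end of the path and S9 with a charge of 0.22 e at the transition state. The same two places on the path show C1 with a charge of -0.18 e at the reactant end of the path and C1 with a charge of -0.09 e at the transition state. For the chlorine atom they show Cl6 with a charge of -0.20 e at the reactant end of the path and Cl6 with a charge of -0.67 e at the transition state. Partner A has given up 0.29 e of charge at the transition state, and partner B has taken up 0.29 e of charge at the transition state.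

How far have the bonds come? The calculation has S9-C1 with a bond order of 0.37 at the transition state and C1-Cl6 with a bond order of 0.42. S9-C1 has covered 39% of the way to its product bond order, and C1-Cl6 has covered 57% of the way to its product bond order. The two forming and breaking bonds have made 48% of their change in bond order on average. The optimised structure shows a synchronicity of 0.81 at the transition state. The blind forecast that the transition state would be central holds: the transition state is central.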